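For the step `CCC(=O)/[C:7](=[CH:5]/[CH:8]=[CH2:1])[CH:2]=[CH2:3]>>CCC(=O)[C:7]1=[CH:2][CH2:3][CH2:1][CH:8]=[CH:5]1`, how far along its path does the saddle point lie, how does that position go with the reaction energy, inside the step's class and from class to class, and does this step go with its class?

One new bond has to be made, C1-C3, and no bond is broken outright; every other change in the chain is a change of order. C1-C3 forms between the two ends of the chain. C1-C8 drops to a single bond. C5-C7 drops to a single bond. C2-C3 drops to a single bond. C8-C5 rises to a double bond. C7-C2 rises to a double bond. Five bonds already present thus change their order, and the new bond closes the chain on itself.

The step drawn here, read from left to right, is a 6 pi electrocyclic ring closure.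

The reactant is an open-chain conjugated triene and also a ketone. Its chain runs C1, C8, C5, C7, C2, C3, with double bonds at C1-C8, C5-C7 and C2-C3. As drawn, C8 and C2 stand cis to one another across the central double bond C5-C7. The carbonyl carbon of a propanoyl group is bonded to C7, one of the two inner atoms of that central double bond, and C7 carries no hydrogen. C5, C8 and C2 each carry one hydrogen and no other group. C1 and C3 are unsubstituted methylene ends, so neither atom of the new bond bears a substituent. The chain is unsymmetrical: the propanoyl group stands on C7, two bonds from C3 by way of C2 and three bonds from C1 by way of C5 and C8.

The product is a cyclohexadiene, a six-membered carbon ring carrying one propanoyl group. Going round the ring one meets C7, C2, C3, C1, C8, C5 and then C7 again. Its double bonds are C7-C2 and C8-C5, and C3 and C1 are now two neighbouring ring methylene groups. The propanoyl group stays on C7, and its carbonyl group stands outside the list of bonds that change.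

How far a bond has come means the share that it has made of its change in Wiberg bond order between the path's two ends; energies are electronic, at B3LYP-D3(BJ)/def2-SVP, in the gas phase, counted from the minimum at the reactant end of the path. This step's barrier is 18.8 kcal/mol and its reaction energy -26.5 kcal/mol. At the saddle point C1-C3 measures 2.27 Å (bond order 0.41). At the saddle point the forming bond has come 40% of its way; its class, 174 steps computed alike, has a median of 40%, with eight of ten from 37% to 41%: this step lies at that median. Halved at the median of their reaction energies, -22.7 kcal/mol, these steps show a median of 41% at the saddle points of the more downhill half and of 39% in the other half: 2 points apart, the more downhill half the further along, but step by step the tie is weak (a correlation of -0.45 between reaction energy and progress; short of -0.50): in this class the two halves do not part clearly; this step is of the more downhill half. From class to class: of the 87 classes computed alike, the third whose median reaction energies are the most downhill (-107.9 kcal/mol to -31.5 kcal/mol) has its classes' saddle points at a median of 27%, the middle third 39%, the third at the uphill end (-9.5 kcal/mol to +39.7 kcal/mol) 51%; this step's class, at -22.7 kcal/mol, is of the middle third; for related steps textbooks know this direction, the more downhill the earlier the saddle point, as the Hammond postulate; inside this step's own class, as said, the halves do not show it. On a next step of this step's class allow for 3 points to either side of the class's median: eight of ten or more of its steps lie within that.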